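Let us draw the step as it stands: `FC(F)(F)[C:2]#[N+:6][S-:4].C/[N:7]=[CH:8]/CCC#N>>C[N:7]1[S:4][N:6]=[C:2](C(F)(F)F)[C@@H:8]1CCC#N`. Now we read the groups. In the left-hand molecule, C2 carries the trifluoromethyl group and is drawn triply bonded to N6. N6 bears the formal plus charge and sits between C2 and S4, and S4 bears the formal minus charge. In the right-hand molecule, N7 carries a methyl group and is doubly bonded to C8. C8 carries a hydrogen and a chain of two methylene groups that ends in a cyano group. Comparing the two sides of the arrow, we see two new bonds, C2-C8 and S4-N7. C8-N7 drops to a single bond, and C2-N6 drops from a triple to a double bond. The atoms C2, N6, S4, N7 and C8 make up the new ring.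

The step drawn here, read from left to right, is a 1,3-dipolar cycloaddition of a nitrile sulfide to an imine. This way round is one of two ways in which these two partners could add; calculation alone does not settle which way such partners take in an experiment.

So what do we write on the board as the barrier of this step? How high is the saddle point, and what happens to that figure when we keep the structures and change the way the energy is evaluated? We fix a convention for the energy. What follows is electronic energy at ωB97M-V/def2-TZVP on geometries from B3LYP-D3(BJ)/def2-SVP in the gas phase, with each barrier counted from the separated molecules, wherever nothing else is named. In the calculation, the step has an 11.0 kcal/mol barrier in electronic energy above the separated molecules at ωB97M-V/def2-TZVP//B3LYP-D3(BJ)/def2-SVP in the gas phase.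

Now we keep the same saddle point and the same minima, and the level of theory is the one thing we change. One set of structures, the saddle point and the minima on both sides as optimised at B3LYP-D3(BJ)/def2-SVP, gives a barrier in electronic energy above the separated molecules in the gas phase of 6.3 kcal/mol at B3LYP-D3(BJ)/def2-SVP, 15.2 kcal/mol at B3LYP/6-31G(d), 12.7 kcal/mol at M06-2X/def2-TZVP, 6.1 kcal/mol at PBE0-D3(BJ)/def2-SVP and 11.0 kcal/mol at ωB97M-V/def2-TZVP. Next we take these entries one at a time against the level that produced the geometries. With B3LYP-D3(BJ)/def2-SVP as the reference, B3LYP/6-31G(d)//B3LYP-D3(BJ)/def2-SVP gives a barrier, counted from the separated molecules, that is 8.9 kcal/mol higher, in electronic energy in the gas phase. On the next line of the board, with B3LYP-D3(BJ)/def2-SVP as the reference, M06-2X/def2-TZVP//B3LYP-D3(BJ)/def2-SVP gives a barrier, counted from the separated molecules, that is 6.4 kcal/mol higher, in electronic energy in the gas phase. A third line completes the column: with B3LYP-D3(BJ)/def2-SVP as the reference, PBE0-D3(BJ)/def2-SVP//B3LYP-D3(BJ)/def2-SVP moves the barrier, counted from the separated molecules, by no more than 0.2 kcal/mol, in electronic energy in the gas phase: the two values count as about the same.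

Where does the step lead, once the ring has closed on the product side?

The path has a -30.4 kcal/mol reaction energy in electronic energy between the minima at the two ends of the path at B3LYP-D3(BJ)/def2-SVP in the gas phase. The calculation gives a -44.7 kcal/mol reaction energy in electronic energy between the minima at the two ends of the path at ωB97M-V/def2-TZVP//B3LYP-D3(BJ)/def2-SVP in the gas phase.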